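Let us start with what you can read off the drawing. The first reactant is `[H]/N=C(/C)[C:4](=[O:1])[C-:6]=[NH2+:2]`. C4 is a carbonyl carbon, doubly bonded to O1. On one side C4 carries an imine carbon that bears a methyl group. On the other side it is joined to C6, which is drawn with a negative formal charge and a double bond to N2, a positively charged nitrogen with two hydrogens. The second reactant is `[H][H]`, and the product is `[H]/N=C(C)\[C:4]([OH:1])=[CH:6]/[NH2:2]`.

Which bonds must change? Ha-Hb breaks, O1-Ha forms and C6-Hb forms. In the drawing C4-O1 drops to a single bond, C4-C6 rises to a double bond, and N2-C6 drops to a single bond, so both formal charges are gone in the product. How many atoms take part at the saddle point? Count them: O1, C4, C6, Hb and Ha, a ring of five atoms at the transition state.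

Now you need an energy, and an energy needs a convention. Here the level is B3LYP-D3(BJ)/def2-SVP in the gas phase and the energies are given in electronic energy, unless something else is named; a barrier is counted from the separated molecules. The saddle point and the minima on both sides were optimised at that level, and every other level is a single point on those structures. What does the dispersion term do to the barrier? What happens on going to each of the two other levels? And where do the barriers themselves land?

Take the dispersion term: the calculation gives that at B3LYP-D3(BJ)/def2-SVP, in electronic energy, the D3(BJ) dispersion term lowers the barrier, counted from the separated molecules, by 2.4 kcal/mol. Next comes a change of level, where the calculation gives that in electronic energy in the gas phase, the change from B3LYP-D3(BJ)/def2-SVP to M06-2X/def2-TZVP//B3LYP-D3(BJ)/def2-SVP raises the barrier, counted from the separated molecules, by 6.7 kcal/mol. For the remaining level the calculation gives that in electronic energy in the gas phase, the change from B3LYP-D3(BJ)/def2-SVP to ωB97M-V/def2-TZVP//B3LYP-D3(BJ)/def2-SVP raises the barrier, counted from the separated molecules, by 6.7 kcal/mol.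

And the barriers themselves? The calculation gives that, keeping the structures of the saddle point and of the minima on both sides as B3LYP-D3(BJ)/def2-SVP gave them, the barrier in electronic energy above the separated molecules in the gas phase is 12.5 kcal/mol at B3LYP-D3(BJ)/def2-SVP, 14.9 kcal/mol at B3LYP/def2-SVP, 19.2 kcal/mol at M06-2X/def2-TZVP and 19.2 kcal/mol at ωB97M-V/def2-TZVP.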